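What the forecaster could see was the structures of the step, the bonds that change, the level, the medium and the question asked; it saw no number of the calculation. The step as drawn is `O=[C:8]1[CH2:4][C:9](Br)=[CH:1][C@@H:7](c2ccccc2)[O:6]1>>O=[C:8]=[O:6].Br[C:9](=[CH2:4])/[CH:1]=[CH:7]/c1ccccc1`. The step drawn here, read from left to right, is a retro-hetero-Diels-Alder loss of carbon dioxide from a 3,6-dihydro-2-pyranone to a diene.

The reactant has a six-membered ring with a carbonyl group and one ring oxygen. C8 carries the carbonyl oxygen and is bonded to O6 and to the methylene carbon C4. C4 is joined to C9, which bears the bromine and a double bond to C1. C1 is joined to C7, which bears the phenyl group and is bonded back to O6. The bonds C4-C8 and C7-O6 break. C4-C9, C1-C7 and O6-C8 each rise to a double bond, and C9-C1 drops to a single bond. The products are carbon dioxide and the diene `C=C(Br)/C=C/c1ccccc1`.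

The forecaster reasoned that the extrusion should be demanding because a strong carbon-oxygen bond and a carbon-carbon bond would have to break in one motion. The forecaster thought that the phenyl group on C7 would soften this cost by delocalizing the character developing on C7 and by extending the conjugation of the diene. The forecaster assumed that the bromine on C9 would have little electronic influence on the bond-breaking atoms. The forecaster concluded that the barrier would come down from that of the parent lactone and would still be demanding.

For the geometry, the forecaster reasoned that the benzylic C7-O6 bond would gain the most from the phenyl group and would stretch the most. C4-C8 should stretch slightly less, since its cleavage would leave a terminal methylene with no such help. The forecaster concluded that the transition state should lie about midway because the fragments would have to be largely formed before the carbon dioxide became linear. A modest reaction energy was thought to point the same way by the forecaster's reckoning.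

The height of the step comes next. What follows is electronic energy at ωB97M-V/def2-TZVP on geometries from B3LYP-D3(BJ)/def2-SVP in the gas phase wherever nothing else is named, with each barrier counted from the minimum at the reactant end of the path. For this step, the barrier in electronic energy above the minimum at the reactant end of the path in the gas phase, always with the saddle point and the minima on both sides as optimised at B3LYP-D3(BJ)/def2-SVP, comes to 30.2 kcal/mol at B3LYP-D3(BJ)/def2-SVP, 29.5 kcal/mol at B3LYP/6-31G(d), 32.7 kcal/mol at PBE0-D3(BJ)/def2-TZVP, 39.5 kcal/mol at ωB97X-D/def2-SVP and 37.6 kcal/mol at ωB97M-V/def2-TZVP. The blind forecast of 38.0 kcal/mol for the barrier in electronic energy above the minimum at the reactant end of the path at ωB97M-V/def2-TZVP//B3LYP-D3(BJ)/def2-SVP in the gas phase lies 0.4 kcal/mol over the calculated value and counts as a hit. The step as a whole comes to a reaction energy of -3.1 kcal/mol in electronic energy between the minima at the two ends of the path at ωB97M-V/def2-TZVP//B3LYP-D3(BJ)/def2-SVP in the gas phase.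

Now the structure at the top of the climb. The path has a single stage, and the transition state has a single imaginary frequency of 348i cm-1. The path starts from a C4-C8 distance of 1.52 Å at the reactant end of the path, and the transition state has a C4-C8 distance of 1.71 Å at the transition state. The forecast of 2.12 Å for C4-C8 is 0.41 Å longer than the calculated value. The oxygen side of the ring starts from a C7-O6 distance of 1.44 Å at the reactant end of the path and reaches a C7-O6 distance of 2.24 Å at the transition state. The forecast of 2.22 Å for C7-O6 is 0.02 Å shorter than the calculated value and counts as a hit.

How far have the bonds come at this point? The bond orders are of Wiberg's kind, in the IAO basis and the charges are IAO charges, at B3LYP-D3(BJ)/def2-SVP. The bond order of C7-O6 at the transition state, 0.24, is smaller than that of C4-C8, 0.68. The carbon chain of the ring carries a C4-C9 bond order of 1.22 at the transition state, a C1-C7 bond order of 1.37 and a C9-C1 bond order of 1.47. The remaining bond shows an O6-C8 bond order of 1.48. C4-C8 stands at 28% of its change in bond order, and C7-O6 stands at 74% of its change in bond order. Along the path C4-C8 lags behind C7-O6. In the motion across the saddle, C4-C8 makes up 52% of the stretching of the two breaking bonds in the imaginary mode, and C7-O6 makes up 48% of the stretching of the two breaking bonds in the imaginary mode. On average the two breaking bonds stand at 51% of their change in bond order at the transition state. The blind forecast that the transition state would be central holds: the saddle point is central.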